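The groups at the reacting atoms can be read from the step as drawn, `CCO[C:2]1=[C:7](C)[N:6](c2ccccc2)[C:8](=[O:10])[C:9]1=[O:5]>>CCO[C:2](/[C:7](C)=[N:6]/c1ccccc1)=[C:9]=[O:5].[C-:8]#[O+:10]`. As drawn, from left to right, this step is a loss of carbon monoxide from a pyrrole-2,3-dione to an imidoylketene.

In the reactant, `CCO[C:2]1=[C:7](C)[N:6](c2ccccc2)[C:8](=[O:10])[C:9]1=[O:5]`, the ring has five members: C2, C7, N6, C8 and C9. C2 carries the ethoxy group through its oxygen and is joined by a double bond to C7, which carries a methyl group. N6 carries a phenyl group and stands between C7 and C8. C8 and C9 are neighbouring carbonyl carbons, C8 with O10 and C9 with O5, and C9 is also bonded to C2. C8 bears no group beyond O10: its other two bonds are its ring bonds to N6 and to C9. Every atom of the ring takes part in a bond that changes, whereas the ethoxy, methyl and phenyl groups stay on the atoms that carry them from reactant to product.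

Two bonds break: N6-C8 and C8-C9. These are the two ring bonds at C8, and their loss opens the ring and separates C8 and O10 as carbon monoxide, `[C-:8]#[O+:10]`. No bond forms between atoms that were apart in the reactant. C8-O10, a double bond in the reactant, is drawn as a triple bond in the small product, with a negative formal charge on C8 and a positive one on O10.

The rest of the molecule becomes the open chain `CCO[C:2](=[C:9]=[O:5])/[C:7](C)=[N:6]/c1ccccc1`, which runs from N6 through C7 and C2 to C9 and O5. N6-C7 rises to a double bond, so N6 now has only C7 and the phenyl group as neighbours. C2-C7 drops to a single bond. C9-C2 rises to a double bond, so C2, with its ethoxy group, is the outer carbon of the ketene unit and C9 its central carbon. C9-O5 is drawn as a double bond on both sides of the arrow. These drawings fix the connectivity at the two ends of the step; energies and geometries along the way lie outside what they show.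

A bond's progress is the share made of its change in Wiberg bond order from end to end of the path; the energies, electronic, in the gas phase, at B3LYP-D3(BJ)/def2-SVP, count from the minimum at the reactant end of the path. 48.1 kcal/mol up to the saddle point, +41.1 kcal/mol from end to end of the path. The saddle point in numbers: N6-C8 2.24 Å (bond order 0.22) and C8-C9 2.36 Å (bond order 0.18). On the mean the two breaking bonds have come 80% of their way at the saddle point; the 49 steps of its class computed alike show a median of 75%, eight of ten between 71% and 78%: this step lies over the upper end of that span. Cut in two at their median reaction energy, +39.7 kcal/mol, these steps part so: the less uphill half has its saddle points at a median of 73%, the other half at 75%: in this class the bonds have come less far at the saddle points of the less uphill steps; this step is of the more uphill half. Beside two other classes computed alike, from the most downhill on, each with its median reaction energy and the median of how far the bonds have come at its saddle points: 196 steps of the kind a retro-Diels-Alder loss of dinitrogen from the bicyclic adduct of an azine and an alkene: -35.2 kcal/mol, 39%; 195 steps of the kind a rearrangement of an isocyanide to a nitrile: -19.3 kcal/mol, 61%; this step's own class, 49 steps: +39.7 kcal/mol, 75%. A next step of this step's class has 4 points to allow for around the class's median: eight of ten or more of its steps keep within that; less far the less uphill that next step is. This step's reaction energy is better taken from ωB97M-V/def2-TZVP, which on the same geometries gives +32.4 kcal/mol. At ωB97M-V/def2-TZVP the median reaction energy for this step's class would be about +31 kcal/mol in place of +39.7 kcal/mol.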